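`COC(OC)[C:3]1([O:2][C:7](SC)=[S:5])CC[CH2:4]1>>COC(OC)[C:3]1=[CH:4]CC1.CS[C:7](=[O:2])[SH:5]`

`CS[C:7](=[S:5])[O:2][C:3]1(C2OCCO2)CC[CH2:4]1>>CS[C:7]([SH:5])=[O:2].C1COC([C:3]2=[CH:4]CC2)O1`

The pair shown is made of two reactions of a single class: each time, from left to right as drawn, a Chugaev elimination.

The dimethoxymethyl member and the 1,3-dioxolan-2-yl member share one reacting framework. On the left-hand side of each stands a single molecule: a four-membered carbon ring whose C3 carries O2, with O2 joined to C7. C7 bears S5 as a doubly bonded sulfur and also a methylthio group, and the neighbouring ring carbon C4 carries H4. On the right-hand side of each stand two molecules: the four-membered ring, still bearing its group on C3, and a second molecule in which C7 holds O2, S5 and the methylthio group, with the former H4 on S5. H4-S5 forms, while H4-C4 and C3-O2 break. C4-C3 rises to a double bond, O2-C7 rises to a double bond, and C7-S5 drops to a single bond. One group differs between the members. The dimethoxymethyl member has a carbon bearing two methoxy groups, and the 1,3-dioxolan-2-yl member a carbon whose two oxygens are linked by a two-carbon bridge in a five-membered ring. On the left-hand side this group sits directly on C3, an atom whose bonds change. On the right-hand side it sits on C3 as well, now a carbon of the ring double bond.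

The four reaction energies are computed at B3LYP-D3(BJ)/def2-SVP for the gas phase; reactants and products keep the structures optimised at B3LYP-D3(BJ)/def2-SVP, where their harmonic frequencies are computed as well; either member's reaction energy is a difference between the separate, relaxed molecules of the two sides: right-hand side less left-hand side; two reaction energies within 1.0 kcal/mol of each other are too close to call; otherwise the more negative one is named as the lower; each free energy is that of ideal gases at 1 atm and 298.15 K; where one molecule becomes two, vibration is traded for the free motion of a further molecule, and the entropy so gained puts the reaction energy in free energy below the electronic one.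

The dimethoxymethyl member has a reaction energy of 20.7 kcal/mol in electronic energy, the 1,3-dioxolan-2-yl member one of 19.1 kcal/mol, so that the 1,3-dioxolan-2-yl member lies 1.6 kcal/mol lower.

The dimethoxymethyl member's reaction energy in free energy amounts to 1.8 kcal/mol, the 1,3-dioxolan-2-yl member's to 0.8 kcal/mol: too close to call, the difference being 1.0 kcal/mol.

On paper, the 1,3-dioxolan-2-yl member's reaction forwards and the dimethoxymethyl member's backwards add up to an exchange, whose energy is the 1,3-dioxolan-2-yl member's reaction energy less the dimethoxymethyl member's.

The shifts from electronic energy to free energy are -18.9 kcal/mol (the dimethoxymethyl member) and -18.3 kcal/mol (the 1,3-dioxolan-2-yl member): the difference goes from -1.6 kcal/mol to -1.0 kcal/mol, a change of 0.6 kcal/mol.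

In this class, where 124 pairs of 141 reactions are counted, this change of the kind of energy shifts a reaction energy by 18.4 kcal/mol and the difference within a pair by 0.6 kcal/mol, median sizes; in eight pairs out of ten the difference changes by at most 1.0 kcal/mol; for the 96 pairs that can be ranked in electronic energy, the ranking in free energy is the same in 85, reversed in none and too close to call in 11; the pairs counted for the class include this pair.

Looking ahead to the next pair of this class, no correction is applied: the difference in electronic energy is taken over in free energy, and eight times out of ten that misses by 1.0 kcal/mol or less; of the 96 ranked pairs the ranking survives in 85; for a single reaction energy the median shift is 18.4 kcal/mol: at least twice a difference's 0.6 kcal/mol; agreement between the two settings is counted; the accuracy of the harmonic treatment is a separate matter.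

Held against that rule, this pair's difference changes by 0.6 kcal/mol, within the rule's 1.0 kcal/mol; in electronic energy the lower reaction energy belongs to the 1,3-dioxolan-2-yl member; in free energy the call is too close.

How often such an estimate holds was counted on some computed cases of the class; for further cases it may hold less often.

With the geometries unchanged, a better level, ωB97M-V/def2-TZVP, gives electronic reaction energies of +17.9 kcal/mol for the dimethoxymethyl member and +16.0 kcal/mol for the 1,3-dioxolan-2-yl member. In free energy that makes -2.3 kcal/mol for the 1,3-dioxolan-2-yl member, which is downhill, not uphill.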